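Notes to self on one cycloaddition step, starting from the drawings. The diene `F[C:6]([CH:3]=[CH2:8])=[CH2:7]` has four carbons in a row: C8, C3, C6, C7. The fluorine sits on C6, an inner carbon; C3 carries a hydrogen, and both ends, C8 and C7, are plain methylene groups. The alkene partner `CS(=O)(=O)/[CH:1]=[CH:2]/C` has the methylsulfonyl group on C1 and a methyl group on C2, trans across the double bond. The product `CS(=O)(=O)[C@H:1]1[CH2:7][C:6](F)=[CH:3][CH2:8][C@@H:2]1C` is a six-membered carbocycle.

Reading reactants against product: C8-C2 forms and C7-C1 forms, so the methylene end next to the fluorinated carbon is joined to the sulfonyl-bearing carbon, and the other methylene end is joined to the methyl-bearing carbon. C8-C3 drops to a single bond, C6-C7 drops to a single bond, and C2-C1 drops to a single bond. C3-C6 rises to a double bond, which leaves the fluorine on a ring alkene carbon. At the saddle point the reacting atoms form a ring of six atoms, and the approach is endo.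

The saddle point and the minima on both sides were optimised at B3LYP-D3(BJ)/def2-SVP; every other level below is a single point on those structures. Questions to keep open: how high is the barrier at the geometry's own level, and how does that value differ at each of the other levels?

Convention for everything below: energies are given in electronic energy at B3LYP-D3(BJ)/def2-SVP in the gas phase, unless something else is named, and a barrier is counted from the separated molecules. For this step the optimised structures yield a 12.5 kcal/mol barrier in electronic energy above the separated molecules at B3LYP-D3(BJ)/def2-SVP in the gas phase. The ring closure comes with a reaction energy in electronic energy between the separate, relaxed molecules of the two sides at B3LYP-D3(BJ)/def2-SVP in the gas phase that comes to -49.0 kcal/mol.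

Same basis set, dispersion term left out: here I note a 24.7 kcal/mol barrier in electronic energy above the separated molecules at B3LYP/def2-SVP//B3LYP-D3(BJ)/def2-SVP in the gas phase. As for the shift, in electronic energy in the gas phase, the change from B3LYP-D3(BJ)/def2-SVP to B3LYP/def2-SVP//B3LYP-D3(BJ)/def2-SVP raises the barrier, counted from the separated molecules, by 12.2 kcal/mol. The accompanying value is a reaction energy in electronic energy between the separate, relaxed molecules of the two sides at B3LYP/def2-SVP//B3LYP-D3(BJ)/def2-SVP in the gas phase that comes to -37.8 kcal/mol.

Next, the dispersion term kept and the basis set changed: the single points come out with an 18.9 kcal/mol barrier in electronic energy above the separated molecules at B3LYP-D3(BJ)/def2-TZVP//B3LYP-D3(BJ)/def2-SVP in the gas phase. Against the geometry's own level, in electronic energy in the gas phase, the change from B3LYP-D3(BJ)/def2-SVP to B3LYP-D3(BJ)/def2-TZVP//B3LYP-D3(BJ)/def2-SVP raises the barrier, counted from the separated molecules, by 6.4 kcal/mol. Beside it stands a reaction energy in electronic energy between the separate, relaxed molecules of the two sides at B3LYP-D3(BJ)/def2-TZVP//B3LYP-D3(BJ)/def2-SVP in the gas phase that comes to -38.1 kcal/mol.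

Then the next name on the list, where the step has a 16.5 kcal/mol barrier in electronic energy above the separated molecules at PBE0-D3(BJ)/def2-TZVP//B3LYP-D3(BJ)/def2-SVP in the gas phase. For this one, in electronic energy in the gas phase, the change from B3LYP-D3(BJ)/def2-SVP to PBE0-D3(BJ)/def2-TZVP//B3LYP-D3(BJ)/def2-SVP raises the barrier, counted from the separated molecules, by 4.0 kcal/mol. Its companion is a reaction energy in electronic energy between the separate, relaxed molecules of the two sides at PBE0-D3(BJ)/def2-TZVP//B3LYP-D3(BJ)/def2-SVP in the gas phase that comes to -49.0 kcal/mol.

Last entry: the calculation finds a 23.5 kcal/mol barrier in electronic energy above the separated molecules at ωB97X-D/def2-TZVP//B3LYP-D3(BJ)/def2-SVP in the gas phase. Its partner number is a reaction energy in electronic energy between the separate, relaxed molecules of the two sides at ωB97X-D/def2-TZVP//B3LYP-D3(BJ)/def2-SVP in the gas phase that comes to -45.3 kcal/mol. For the comparison with the starting value, in electronic energy in the gas phase, the change from B3LYP-D3(BJ)/def2-SVP to ωB97X-D/def2-TZVP//B3LYP-D3(BJ)/def2-SVP raises the barrier, counted from the separated molecules, by 11.0 kcal/mol.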